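Start with the groups as you see them drawn: `C1CC[CH:1]=[C:4]([CH:6]=[CH2:7])C1.c1ccc([CH:2]=[S:9])cc1>>c1ccc([C@@H:2]2[CH2:7][CH:6]=[C:4]3CCCC[C@@H:1]3[S:9]2)cc1`. What sits on the reacting atoms? On the left, C1 and C4 are the two doubly bonded carbons of a six-membered ring. C1 carries one hydrogen, and C4 carries the vinyl group, C6 and C7, with C7 as its methylene end. On the right, C2 carries a phenyl group and one hydrogen, and its double bond goes to the sulfur atom S9.

Which bonds have to change? C7-C2 forms and C1-S9 forms, so a new six-membered ring closes in the product. C2-S9, C4-C1 and C7-C6 each drop to a single bond, and C6-C4 rises to a double bond. As drawn, from left to right, this step is a hetero-Diels-Alder reaction of a diene with a thiocarbonyl compound.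

Where was the geometry found? The saddle point and the minima on both sides were optimised at B3LYP-D3(BJ)/def2-SVP, and every other level here is a single point on those structures. At the saddle point the reacting atoms form a ring of six atoms, and the transition state is endo, with phenyl as the reference group. So you have two open questions: how high is this barrier, and how far does its number differ from level to level?

One convention before any number: energies are given in electronic energy at B3LYP-D3(BJ)/def2-SVP in the gas phase and a barrier is counted from the separated molecules, unless something else is named.

Take the shifts next, beginning with the level whose name differs from the geometry's own in the basis set alone. In electronic energy in the gas phase, the change from B3LYP-D3(BJ)/def2-SVP to B3LYP-D3(BJ)/6-31G(d)//B3LYP-D3(BJ)/def2-SVP moves the barrier, counted from the separated molecules, by 0.3 kcal/mol: the two values count as about the same. Now turn to a level with another functional and another basis set. In electronic energy in the gas phase, the change from B3LYP-D3(BJ)/def2-SVP to ωB97M-V/def2-TZVP//B3LYP-D3(BJ)/def2-SVP raises the barrier, counted from the separated molecules, by 5.8 kcal/mol.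

And the barriers themselves, level by level? In the calculation, the barrier in electronic energy above the separated molecules in the gas phase, always with the saddle point and the minima on both sides as optimised at B3LYP-D3(BJ)/def2-SVP, comes to 2.1 kcal/mol at B3LYP-D3(BJ)/def2-SVP, 2.4 kcal/mol at B3LYP-D3(BJ)/6-31G(d) and 7.9 kcal/mol at ωB97M-V/def2-TZVP.

What separates the two sides of the reaction, then? The calculation gives a reaction energy of -36.4 kcal/mol at B3LYP-D3(BJ)/def2-SVP in the gas phase, in electronic energy, between the separate, relaxed molecules of the two sides. Your next value is a reaction energy of -35.1 kcal/mol at B3LYP-D3(BJ)/6-31G(d)//B3LYP-D3(BJ)/def2-SVP in the gas phase, in electronic energy, between the separate, relaxed molecules of the two sides. The third computed value is a reaction energy of -39.7 kcal/mol at ωB97M-V/def2-TZVP//B3LYP-D3(BJ)/def2-SVP in the gas phase, in electronic energy, between the separate, relaxed molecules of the two sides.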